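Look at the two molecules with me and read what sits on the atoms that react. The alkene partner is `C[C:4](C)=[CH:1]N`. Its atom C4 carries two methyl groups and bears no hydrogen. Its neighbour C1 carries one hydrogen and the amino group. The other partner is `[CH-:9]=[N+:8]=[CH2:7]`, a chain of three atoms. C7 is a methylene end, N8 in the middle is drawn with a positive formal charge, and C9 at the other end is drawn with a negative one and bears a single hydrogen.

Now the product, `C[C:4]1(C)[CH2:7][N:8]=[CH:9][CH:1]1N`. What has been made? A ring of five atoms as drawn. C7 is bonded to the carbon with the two methyl groups, and C9 to the carbon with the amino group. In the list of changes, C1-C9 forms and C4-C7 forms. C4-C1, drawn double in the alkene, drops to a single bond. C7-N8, drawn double in the three-atom partner, drops to a single bond as well. The formal charges are gone in the drawn product.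

That leaves you with questions that the drawings cannot settle. Where on the path does the transition state lie? How high is it? Do the bonds change in one sweep or in separate episodes? How far has each new bond come at a given point?

Two conventions, and then we walk. For energies: unless something else is named, an energy here is an electronic energy at B3LYP-D3(BJ)/def2-SVP in the gas phase, and a barrier is counted from the complex of the two partners. For the bonds, the bond orders are of Wiberg's kind, in the IAO basis.

Start near the reactant end and look at the two gaps between the partners, from C9 to C1 and from C7 to C4. The calculation finds that at 4% of the stretch of the path in which the bonds change the electronic energy at B3LYP-D3(BJ)/def2-SVP in the gas phase is 11.2 kcal/mol above the complex of the two partners, with C1-C9 at 2.80 Å (bond order 0.06), C4-C7 at 2.62 Å (0.07).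

Where is the top? Along this path the transition state comes at 29% of the stretch of the path in which the bonds change. What do the two contacts look like there? In the optimised path, at 29% of the stretch of the path in which the bonds change the electronic energy at B3LYP-D3(BJ)/def2-SVP in the gas phase is 16.9 kcal/mol above the complex of the two partners, with C1-C9 at 2.58 Å (bond order 0.23), C4-C7 at 2.28 Å (0.30). As for its character, judged by how far the bond changes have come, the transition state is early.

Go on past the top and keep your eye on the same two distances and on the energy beside them. Here at 51% of the stretch of the path in which the bonds change the electronic energy at B3LYP-D3(BJ)/def2-SVP in the gas phase is 8.1 kcal/mol above the complex of the two partners, with C1-C9 at 2.36 Å (bond order 0.49), C4-C7 at 2.00 Å (0.66).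

How does each new bond progress, taken by itself? For one of them, C4-C7 reaches half of its change at 40% of the stretch of the path in which the bonds change. For the other, C1-C9 reaches half of its change at 51% of that stretch. And is there a pause anywhere between the ends? The computed answer is that along the path the bonds change in one stage.

Now the height. The path's own top corresponds to a barrier in electronic energy above the complex of the two partners at B3LYP-D3(BJ)/def2-SVP in the gas phase that comes to 16.9 kcal/mol. A single-point energy on the same geometries yields a barrier in electronic energy above the complex of the two partners at ωB97M-V/def2-TZVP//B3LYP-D3(BJ)/def2-SVP in the gas phase that comes to 18.5 kcal/mol.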